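Question: for the ring closure `[H]/N=C(\C)C(O[CH3:5])[N+:3]#[C-:6]>>[H]/N=C(\C)C1O[CH2:5][CH:6]=[N:3]1`, how close does a forecast made from the structures alone come to the calculated barrier and to the calculated geometry of the transition state?

The forecaster could see the two drawn structures, the list of bonds that change, the method and the medium. It could see no energy, no distance and no bond order. What the drawings show is this. The reactant `[H]/N=C(\C)C([N+:3]#[C-:6])O[CH3:5]` carries an isocyanide group and a methoxy group on the same carbon atom. The terminal isocyanide carbon is C6, with a formal negative charge, and its neighbour N3 has the formal positive charge. C5 is the methyl carbon of the methoxy group and H5 is one of its hydrogens. In the product `[H]/N=C(\C)C1[N:3]=[CH:6][CH2:5]O1` a ring of five atoms has closed. To get there, C5-H5 breaks, C6-H5 forms and C5-C6 forms. The triple bond drawn between C6 and N3 is drawn as a double bond in the product. C5, H5 and C6 are the reacting atoms, and at the saddle point they make a ring of three atoms.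

The forecaster pictured the step as an insertion of a carbene-like carbon into a bond between carbon and hydrogen. It reasoned that the isocyanide carbon would react more sluggishly than a free carbene, since the bond to nitrogen would have to reorganise within the same motion. The forecaster judged, probably mistakenly, that the neighbouring oxygen would do little to make the methyl hydrogen easier to remove; an ether oxygen usually activates the adjacent C-H bonds towards carbene insertion. It also expected the short tether to make the closure awkward. From these points the forecaster concluded that the barrier should lie high. On the geometry, the forecaster argued that the gain from the new bonds would arrive only once the hydrogen had largely moved. It therefore expected a hydrogen caught about midway between its two carbons, with the breaking bond stretched and the forming bond somewhat the shorter of the two. The transition state was expected to be central.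

Now the calculation, geometry first. The optimised saddle point has a single imaginary frequency of 1124i cm-1, and C5-H5 makes up 94% of the stretching of the three forming and breaking bonds in the imaginary mode. For the bond from C6 to the migrating hydrogen, the saddle point shows a C6-H5 distance of 1.10 Å at the transition state. The forecast of 1.30 Å for C6-H5 is 0.20 Å longer than the calculated value. The bond that the hydrogen leaves starts from a C5-H5 distance of 1.10 Å at the reactant end of the path. The saddle-point structure has a C5-H5 distance of 1.93 Å at the transition state. On this second length, the forecast of 1.36 Å for C5-H5 is 0.57 Å shorter than the calculated value. The ring bond is found with a C5-C6 distance of 2.22 Å, against a C5-C6 distance of 1.51 Å at the product end of the path.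

How far has each bond come? A word on the measures: the bond orders are of Wiberg's kind, in the IAO basis and the charges are IAO charges, at B3LYP-D3(BJ)/def2-SVP. By these measures C5-H5 stands at 92% of its change in bond order at the transition state, and C6-H5 stands at 91% of its change in bond order. For the ring bond, C5-C6 stands at 58% of its change in bond order. Over the set, on average the three forming and breaking bonds stand at 80% of their change in bond order. As to where the saddle point lies along the path, the blind forecast that the transition state would be central does not hold: the transition state is late.

What remains is the energy. The convention is stated once: the level is M06-2X/def2-TZVP//B3LYP-D3(BJ)/def2-SVP in the gas phase and the energies are given in electronic energy, unless something else is named; a barrier is counted from the minimum at the reactant end of the path. Between its two ends the path has a -19.1 kcal/mol reaction energy in electronic energy between the minima at the two ends of the path at M06-2X/def2-TZVP//B3LYP-D3(BJ)/def2-SVP in the gas phase. The climb to the saddle point was evaluated with three functionals, one of which yields a 54.5 kcal/mol barrier in electronic energy above the minimum at the reactant end of the path at B3LYP-D3(BJ)/def2-SVP in the gas phase. A second yields a 61.1 kcal/mol barrier in electronic energy above the minimum at the reactant end of the path at ωB97M-V/def2-TZVP//B3LYP-D3(BJ)/def2-SVP in the gas phase. The third yields a 61.4 kcal/mol barrier in electronic energy above the minimum at the reactant end of the path at M06-2X/def2-TZVP//B3LYP-D3(BJ)/def2-SVP in the gas phase. The blind forecast of 45.0 kcal/mol for the barrier in electronic energy above the minimum at the reactant end of the path at M06-2X/def2-TZVP//B3LYP-D3(BJ)/def2-SVP in the gas phase lies 16.4 kcal/mol under the calculated value.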